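`Brc1ccc(CC[S@H+:2][SiH2-:3])cc1>>Brc1ccc(CC[S:2][SiH3:3])cc1`

`COc1cccc(CC[S@@H+:2][SiH2-:3])c1>>COc1cccc(CC[S:2][SiH3:3])c1`

The two reactions drawn here belong to one class: read from left to right, each is a shift of a hydrogen from sulfur to silicon in the Lewis adduct of a silylene with a single thiol molecule, the second half of the insertion into the S-H bond, computed in the gas phase.

The single change between the two structures lies on the benzene ring: the 4-bromophenyl member has a bromine atom on the ring carbon opposite the one that bears the side chain, and the 3-methoxyphenyl member has a methoxy group on a ring carbon separated from that carbon by one ring atom. The rest of the two drawings is identical. In each reactant a chain of two methylene carbons joins the ring to sulfur S2. S2 also bears hydrogen H2 and silicon Si3 and carries a formal positive charge; Si3 holds two other hydrogens and a formal negative charge. The reacting atoms are S2, Si3 and H2, and in both members Si3-H2 forms and S2-H2 breaks. The changed group stands on no atom that gains or loses a bond, nor next to one: the ring carbons and the two methylene carbons lie between it and S2. Each product is a neutral sulfide: S2 bears the chain and Si3, and Si3 bears three hydrogens, the former H2 among them, with no formal charge on either atom.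

One set of geometries, from the gas phase, serves both media; two barriers that lie 1.0 kcal/mol or less apart count as too close to call; a barrier means, for both members, the height above the reactant at its lowest located minimum; the kind of energy and the level stay the same throughout: electronic energy, at B3LYP-D3(BJ)/def2-SVP.

In the gas phase one finds a barrier of 14.8 kcal/mol for the 4-bromophenyl member and of 16.1 kcal/mol for the 3-methoxyphenyl member: the two lie 1.3 kcal/mol apart, and the 4-bromophenyl member has the lower barrier.

In a conductor-like polarizable continuum model of acetonitrile the barrier is 19.0 kcal/mol for the 4-bromophenyl member and 19.8 kcal/mol for the 3-methoxyphenyl member; at 0.8 kcal/mol apart the two are too close to call.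

Between the gas phase and the conductor-like model of acetonitrile the two barriers move by +4.2 kcal/mol (the 4-bromophenyl member) and +3.7 kcal/mol (the 3-methoxyphenyl member): the gap (the 3-methoxyphenyl member's barrier less the 4-bromophenyl member's) goes from +1.3 kcal/mol to +0.8 kcal/mol and so moves by 0.5 kcal/mol.

Across 123 counted pairs of 117 reactions in this class, a barrier's move has a median size of 4.0 kcal/mol, a gap's move one of 0.5 kcal/mol, and eight of ten gaps move by no more than 0.9 kcal/mol; where the gap is called in the gas phase, in 50 pairs, the order holds in the conductor-like model of acetonitrile in 31, turns in none and is too close to call in 19; this pair is one of those counted.

With a further pair of the class in view, take the gap in the gas phase as the estimate of the gap in the conductor-like model of acetonitrile, usually to within 0.9 kcal/mol; a single barrier is another matter: its median move, 4.0 kcal/mol, is at least twice the gap's, 0.5 kcal/mol; how true the continuum model is lies outside these numbers.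

Worked on this pair: a move of 0.5 kcal/mol, within the allowance of 0.9 kcal/mol; and the order that is called in the gas phase cannot be called in the conductor-like model of acetonitrile.

How often such an estimate holds was counted on some computed cases of the class; for further cases it may hold less often.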